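Take the ring of atoms in which the bonds change, and read it off the drawn reaction: `C[C:3]([O:4][CH2:6][CH:8]=[CH2:1])=[S:7]>>C[C:3](=[O:4])[S:7][CH2:1][CH:8]=[CH2:6]`. Which atoms make up that ring? At the saddle point it holds six reacting atoms, S7, C3, O4, C6, C8 and C1, in that order around the ring, and its shape is a chair. The step drawn here, read from left to right, is a concerted [3,3] rearrangement of an O-allylic thiono compound to the S-allylic thiolo compound.

Now walk through the structures with me. What do you have on the left? You have `[CH2:1]=[CH:8][CH2:6][O:4][C:3](C)=[S:7]`. Its central carbon, C3, carries a methyl group, a double bond to S7 and a single bond to O4. O4 holds the allyl chain through the methylene carbon C6. C6 is joined to C8, which bears one hydrogen, and C8 is double-bonded to the methylene end C1.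

And on the right? There you have `[CH2:6]=[CH:8][CH2:1][S:7][C:3](C)=[O:4]`. C3 still carries its methyl group, now with a double bond to O4 and a single bond to S7. S7 holds the allyl chain through C1, and C6 has become the methylene end.

Which bonds change, then? Across the drawing, one bond forms and one breaks. S7-C1 forms. O4-C6 breaks. Around C3, the bond C3-O4 rises to a double bond, and S7-C3 drops to a single bond. In the chain, C6-C8 rises to a double bond, and C8-C1 drops to a single bond. So keep your eye on the two ends of the chain: they trade roles. The carbon bonded to the heteroatom on the left is the methylene end on the right, and the reverse holds for the other end.

What sits on the reacting atoms? C3 bears the methyl group, its one carbon substituent. C6 and C1 each bear two hydrogens, and C8 bears one. The allyl chain carries no other substituent, and O4 and S7 carry nothing beyond the bonds already named.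

How far along its path does the saddle point of this step lie, and where does that place it among its like?

Energies are electronic, at B3LYP-D3(BJ)/def2-SVP in the gas phase, counted from the minimum at the reactant end of the path; how far a bond has come means the share made of its change in Wiberg bond order between the path's two ends. The barrier comes to 30.4 kcal/mol, the reaction energy to -12.1 kcal/mol. The saddle point has S7-C1 at 2.59 Å (bond order 0.29) and O4-C6 at 1.88 Å (bond order 0.44). The 205 steps of its class, computed alike, have a median of 42% for how far the two forming and breaking bonds have come at the saddle point, and eight of ten lie between 40% and 44%; here it is 40% on the mean: this step lies at the lower edge of that span, within a point of its end. Halved at the median of their reaction energies, -11.7 kcal/mol, these steps show a median of 41% at the saddle points of the more downhill half and of 43% in the other half: 2 points apart, the more downhill half the less far along, but step by step the tie is weak (a correlation of +0.47 between reaction energy and progress; under +0.50): in this class the two halves do not part clearly; this step is of the more downhill half. Taken class by class, 167 classes computed alike: the classes' saddle points lie at a median of 26% in the third with the most downhill median reaction energies (-107.9 kcal/mol to -35.0 kcal/mol), 39% in the middle third, 51% in the third at the uphill end (-7.8 kcal/mol to +38.4 kcal/mol); this step's class, at -11.7 kcal/mol, belongs to the middle third; for related steps textbooks know this direction, the more downhill the earlier the saddle point, as the Hammond postulate. Of every 100 steps of this step's class 0 have the bond in S7-C1's place further along at the saddle point, 77 the one in O4-C6's place, and in 23 the two are level or no call can be made; in this step O4-C6 is the further along. Eight of ten or more of the steps of this step's class keep within 2 points of its median; allow for as much on a next step of the class.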